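Let us stay for a moment at the reactant end of the path and write the whole step on the board: `CC(C)[O:8][C:2]1(CC(=O)C(F)(F)F)[N:5]=[N:9]1>>CC(C)[O:8][C:2]CC(=O)C(F)(F)F.[N:5]#[N:9]`. As drawn, from left to right, this step is a loss of dinitrogen from a diazirine to a carbene. We read the left side to begin with. C2 stands in a three-membered ring with N5 and N9, and a double bond between the two nitrogens closes the ring. So C2 has four neighbours: N5, N9, O8 and a methylene carbon. O8 carries the isopropyl group, and the methylene carbon leads on to a ketone carbonyl that bears a trifluoromethyl group.

Now the right side. C2 has two neighbours there, O8 and the methylene carbon, and N5 and N9 stand apart as a molecule of their own, drawn with a triple bond. Two bonds break, C2-N5 and C2-N9. The isopropyl group, the methylene carbon and the carbonyl with its trifluoromethyl group are drawn alike on both sides of the arrow.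

What the drawing leaves open is how high the path climbs between these two sides, where on it the transition state stands, and how far the breaking bonds have come there. For those we need the calculation, and we agree on our terms. Here the level is B3LYP-D3(BJ)/def2-SVP in the gas phase, energies are told in electronic energy and a barrier is measured from the minimum at the reactant end of the path, save where something else is named. The bond orders are of Wiberg's kind, in the IAO basis.

We put a finger on C2, N5 and N9 at a point on the climb: once 25% of the stretch of the path in which the bonds change lies behind, the electronic energy at B3LYP-D3(BJ)/def2-SVP in the gas phase has come to 23.8 kcal/mol above the minimum at the reactant end of the path; C2-N5 measures 1.61 Å (bond order 0.80), C2-N9 measures 1.95 Å (0.56).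

Where on the path does the transition state lie? 30% of the stretch of the path in which the bonds change lies before the transition state. How high does it stand? The calculation finds a barrier that comes to 24.5 kcal/mol above the minimum at the reactant end of the path, in electronic energy at B3LYP-D3(BJ)/def2-SVP in the gas phase. Beside it goes a barrier that comes to 29.1 kcal/mol above the minimum at the reactant end of the path, in electronic energy at ωB97M-V/def2-TZVP//B3LYP-D3(BJ)/def2-SVP in the gas phase. How far have the two breaking bonds come at the transition state? The two breaking bonds have made 36% of their change in bond order at the transition state, on average: by that measure (under 40% early, over 60% late) it is early; where it lies on the way, in per cent of the stretch, is another measure. Along the path the bonds change in one stage.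

We move the finger along the path and stay with C2, N5 and N9: once 97% of the stretch of the path in which the bonds change lies behind, the electronic energy at B3LYP-D3(BJ)/def2-SVP in the gas phase has come to 5.5 kcal/mol above the minimum at the reactant end of the path; C2-N5 measures 2.52 Å (bond order 0.07), C2-N9 measures 2.77 Å (0.05).

From the point at 97% of that stretch the energy has 6.7 kcal/mol yet to fall to the minimum at the product end of the path. For the whole step the calculation gives a reaction energy of -1.2 kcal/mol between the minima at the two ends of the path, in electronic energy at B3LYP-D3(BJ)/def2-SVP in the gas phase.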